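What sits on the atoms that react? The reaction as drawn is `C/[N+:6]([CH2-:4])=[CH:7]\[C:1](C)=O.C[C:3]#[C:8]Br>>C[N:6]1[CH2:4][C:8](Br)=[C:3](C)[C@H:7]1[C:1](C)=O`. As drawn, from left to right, this step is a 1,3-dipolar cycloaddition of an azomethine ylide to an alkyne.

In the ylide, N6 carries the formal positive charge and a methyl group. A single bond joins it to C4, a methylene end that carries the formal negative charge, and a double bond joins it to C7. C7 bears one hydrogen and an acetyl group, whose carbonyl carbon C1 holds a methyl group and the oxygen.

And the alkyne? Its two ends bear different groups. C3 bears a methyl group, C8 bears a bromine atom, and a triple bond joins the two.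

Which atoms link up? At one end of the ylide, C7 meets the methyl-bearing carbon of the alkyne, and C7-C3 forms. At the other end, C4 meets the bromine-bearing carbon, and C4-C8 forms. Two bonds form in this step, and none breaks.

What becomes of the bonds next to these? C3-C8 goes from a triple bond to a double bond, and N6-C7 from a double bond to a single bond. C7-C1 is drawn as a single bond on both sides of the arrow, and so is C4-N6.

What is new in the product? A ring of five atoms has closed, running through N6, C4, C8, C3 and C7, and the formal charges are gone. N6 bears its methyl group, C4 is a ring methylene, C8 bears the bromine atom and C3 the methyl group, with a double bond between them. C7 is now a stereocentre, bearing its hydrogen and the acetyl group.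

Both barriers are electronic energies in the gas phase, counted from the complex of the two partners, on geometries from B3LYP-D3(BJ)/def2-SVP. Counted from the separated molecules this step's barrier at B3LYP-D3(BJ)/def2-SVP is 1.3 kcal/mol: the two first bind to a complex 8.0 kcal/mol below them, and it is from that complex that the climb to the saddle point starts; so the barriers here count from it. The depth of the complex is no sharp number here: in a double-zeta basis close partners borrow each other's basis functions, and that lowers both the complex and the transition state by a few kcal/mol against the separated molecules. This step's barrier is 9.3 kcal/mol at B3LYP-D3(BJ)/def2-SVP and 11.0 kcal/mol at ωB97M-V/def2-TZVP: it moves by +1.7 kcal/mol. Over 137 steps of the class, computed alike, that change has a median of +1.1 kcal/mol; its middle eight tenths run from 0.0 kcal/mol to +1.7 kcal/mol: this step lies at the upper edge of that span. For a next step of this class computed alike: add the class's median to the barrier at B3LYP-D3(BJ)/def2-SVP and allow for 1.1 kcal/mol: in eight of ten or more of these steps the sum lay that near the barrier at ωB97M-V/def2-TZVP. This step's own sum, 10.4 kcal/mol, misses its barrier at ωB97M-V/def2-TZVP by 0.6 kcal/mol: within the allowance; without the median added the miss is 1.7 kcal/mol; this step is one of the 137 steps counted.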